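In `C[C:8](=[O:1])[SiH:7](C)C>>C[C:8][O:1][SiH:7](C)C`, the carbonyl carbon C8 bears a methyl group, and Si7, bonded directly to C8, bears one hydrogen and two methyl groups. The step drawn here, read from left to right, is a 1,2-shift of silicon from carbon to oxygen in an acylsilane. The reactant is an acylsilane with O1 as a terminal carbonyl oxygen, double-bonded to C8 and joined to no other atom. In the product, O1 stands between C8 and Si7, bonded to each. The new bond Si7-O1 forms, and Si7-C8 breaks. C8-O1 drops to a single bond. C8 has three neighbours in the reactant: its methyl carbon, O1 and Si7. In the product it has two, its methyl carbon and O1, and carries no hydrogen. As drawn, it is a carbene carbon. Neither structure carries a formal charge. All barriers rest on electronic energies from B3LYP-D3(BJ)/def2-SVP; every structure stays as optimised in the gas phase; a solvent model changes the energy alone; as its zero a barrier has the reactant at its lowest located minimum. This step has a barrier of 35.6 kcal/mol in the gas phase and one of 36.2 kcal/mol in a conductor-like polarizable continuum model of toluene, and the shift is +0.6 kcal/mol. Across the 105 steps counted in this class, this change of medium moves the barrier by +0.5 kcal/mol in the median; +0.1 kcal/mol to +0.9 kcal/mol covers eight of ten steps; this step belongs to those counted and lies within that span. Should a further step of the class come up, to get the barrier in the conductor-like model of toluene, add 0.5 kcal/mol to the one in the gas phase; the margin that goes with the estimate is 0.4 kcal/mol (so far does the span reach from its median); what the margin covers is the shift's spread among the counted steps, not a model's error; more than half of the median shift is margin here (0.4 kcal/mol of 0.5 kcal/mol): the direction carries to a further step, the size much less so. On the present step 35.6 kcal/mol plus 0.5 kcal/mol comes out at 36.1 kcal/mol, and the calculation in the conductor-like model of toluene has 36.2 kcal/mol; the gap, 0.1 kcal/mol, lies inside the margin; with nothing added the gap would be 0.6 kcal/mol.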